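Look first at what sits on the reacting atoms of `CC(C)C[C:6]([N:8](C)[CH2:4][CH:5]=[CH2:3])=[CH2:9]`. N8 carries a methyl group and the allyl chain that runs through C4, C5 and C3. C6 carries an isobutyl group, the nitrogen N8, and the terminal methylene C9. What has to happen to reach `CC(C)C/[C:6](=[N:8]\C)[CH2:9][CH2:3][CH:5]=[CH2:4]`? C9-C3 forms and N8-C4 breaks. C6-N8 rises to a double bond, C4-C5 rises to a double bond, C9-C6 drops to a single bond, and C5-C3 drops to a single bond. At the transition state the reacting atoms form a ring of six atoms, in the boat shape.

What would you say about the energies from the drawings alone? The forecaster reasoned that the new carbon-nitrogen double bond and carbon-carbon single bond should be worth more than the bonds given up. It thought that the nitrogen lone pair gave the starting enamine only slight stabilisation, so the step was expected to release energy. For the barrier, the forecaster argued that the breaking carbon-nitrogen bond would be weak and that the growing imine would stabilise the transition state. It assumed a chair value as the starting point and expected the boat to cost some extra on top of that.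

Now you need a convention: energies are given in electronic energy at ωB97M-V/def2-TZVP//B3LYP-D3(BJ)/def2-SVP in the gas phase, unless something else is named, and a barrier is counted from the reactant at its lowest located minimum. For this boat saddle point the calculation finds a 44.4 kcal/mol barrier in electronic energy above the reactant at its lowest located minimum at ωB97M-V/def2-TZVP//B3LYP-D3(BJ)/def2-SVP in the gas phase. On the height of the climb, the blind forecast of 32.0 kcal/mol for the barrier in electronic energy above the reactant at its lowest located minimum at ωB97M-V/def2-TZVP//B3LYP-D3(BJ)/def2-SVP in the gas phase lies 12.4 kcal/mol under the calculated value. The blind forecast of -17.0 kcal/mol for the reaction energy in electronic energy between the separate, relaxed molecules of the two sides at ωB97M-V/def2-TZVP//B3LYP-D3(BJ)/def2-SVP in the gas phase lies 9.4 kcal/mol under the calculated value.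

Which other numbers may be called the barrier of this same saddle point? Walk through the kinds of energy one by one. With the vibrations at rest counted in, going from electronic energy to electronic energy with zero-point energy at B3LYP-D3(BJ)/def2-SVP in the gas phase lowers the barrier, counted from the reactant at its lowest located minimum, by 1.6 kcal/mol. The next kind is the enthalpy, where you get a 42.5 kcal/mol barrier in enthalpy above the reactant at its lowest located minimum at ωB97M-V/def2-TZVP//B3LYP-D3(BJ)/def2-SVP in the gas phase. Then comes the free energy, and the computed value is a 43.5 kcal/mol barrier in free energy (harmonic, 1 atm) above the reactant at its lowest located minimum at ωB97M-V/def2-TZVP//B3LYP-D3(BJ)/def2-SVP in the gas phase. How are the low modes handled? With Grimme's treatment, going from electronic energy to free energy (low modes after Grimme, 1 atm) at B3LYP-D3(BJ)/def2-SVP in the gas phase lowers the barrier, counted from the reactant at its lowest located minimum, by 1.2 kcal/mol. The standard state of a free energy for dissolved species is a fixed concentration of one mole per litre in place of a fixed gas pressure. With that standard state the optimised structures yield a 43.5 kcal/mol barrier in free energy (harmonic, 1 M) above the reactant at its lowest located minimum at ωB97M-V/def2-TZVP//B3LYP-D3(BJ)/def2-SVP in the gas phase.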